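For the step `C/[C:2](C[C:1](=O)[NH2:6])=[CH:8]/O>>C[C@:2]1([C@H:8](O)[NH2:6])C[C:1]1=O`, which bonds change between which atoms, and how high does the calculation put its barrier? In this step, as in every member of its class, a carbon-carbon bond forms, a carbon-nitrogen bond forms, a carbon-nitrogen bond breaks and a carbon-carbon double bond becomes a single bond; the members are steps that start from one molecule, all from two public data sets and recomputed here. The class takes in which changing bonds share an atom and leaves out all else in a structure; in size the members go up to 10 non-hydrogen atoms. The reactant is one open-chain molecule, an enol joined to a primary amide. C8 carries a hydroxyl group and one hydrogen, and it is double-bonded to C2. C2 carries a methyl group and a methylene group. That methylene group links C2 to C1, the carbonyl carbon of the amide. C1 bears the carbonyl oxygen and N6, the amide nitrogen with its two hydrogens. Along this chain, N6 and C8 stand four bonds apart. The C1-N6 bond breaks, and the amino group leaves the carbonyl carbon. The new N6-C8 bond places that amino group on the enol carbon, and C2-C8 drops to a single bond. C1-C2 forms between the carbonyl carbon and the methyl-bearing carbon. The product is a cyclopropanone: its three-membered ring holds C1, C2 and the methylene carbon, with the carbonyl on C1. C2 is now a stereocentre bearing the methyl group and C8, and C8 is a second stereocentre bearing the hydroxyl group, the amino group and one hydrogen. Geometries from B3LYP-D3(BJ)/def2-SVP; on them electronic energies in the gas phase, barriers from the minimum at the reactant end of the path. Between M06-2X/def2-TZVP and ωB97M-V/def2-TZVP this step's barrier moves by -1.1 kcal/mol: from 76.8 kcal/mol to 75.7 kcal/mol. That move has a median of -1.1 kcal/mol in its class (182 steps computed alike) and runs from -2.2 kcal/mol to -0.2 kcal/mol in eight of ten: this step lies inside that span. For a next step computed alike expect the barrier at ωB97M-V/def2-TZVP within 1.1 kcal/mol of its barrier at M06-2X/def2-TZVP plus the class's median: of the steps counted, eight of ten or more bear that out. If nothing is added, this step's barrier at M06-2X/def2-TZVP is 1.1 kcal/mol off the one at ωB97M-V/def2-TZVP; adding the median gives 75.7 kcal/mol and leaves 0.0 kcal/mol: within the allowance. The 182 steps counted include this step.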